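`C[C:4]1=[C:8](c2c(F)c(F)c(F)c(F)c2F)[O:2][C:3](=[O:5])[C:9]1=[O:1]`

How far does the barrier of this step move between two kinds of calculation on the same geometries, and what do I allow for on the next step of its class?

Let us begin with the structures. A methyl group sits on C4 and a pentafluorophenyl ring sits on C8, in the reaction as drawn: `C[C:4]1=[C:8](c2c(F)c(F)c(F)c(F)c2F)[O:2][C:3](=[O:5])[C:9]1=[O:1]>>C[C:4]([C:8](c1c(F)c(F)c(F)c(F)c1F)=[O:2])=[C:9]=[O:1].[C-:3]#[O+:5]`. As drawn, from left to right, this step is a loss of carbon monoxide from a furan-2,3-dione to an alpha-oxoketene.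

The reactant, `C[C:4]1=[C:8](c2c(F)c(F)c(F)c(F)c2F)[O:2][C:3](=[O:5])[C:9]1=[O:1]`, has a five-membered ring made of C4, C8, O2, C3 and C9. O2 is the one oxygen in the ring, and it links C8 to C3. C3 carries the carbonyl oxygen O5 and stands between O2 and C9. C9 carries the carbonyl oxygen O1 and stands between C3 and C4, so the two carbonyl groups are neighbours in the ring. C4 and C8 share the double bond of the ring. No ring atom bears a hydrogen. The pentafluorophenyl ring has fluorine on all five of its free positions, and its link to C8 stays intact in this step, as does the link from C4 to the methyl carbon.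

Two bonds break: O2-C3 and C3-C9. C3 leaves with O5 as a separate molecule, `[C-:3]#[O+:5]`, and C3-O5 rises to a triple bond. In what remains of the ring, O2-C8 rises to a double bond, C4-C8 drops to a single bond, and C9-C4 rises to a double bond. The open-chain product, `C[C:4](=[C:9]=[O:1])[C:8](=[O:2])c1c(F)c(F)c(F)c(F)c1F`, has a ketone at C8, beside the pentafluorophenyl ring, and C4 now bears the methyl group and the ketene unit made of C4, C9 and O1.

Counted from the reactant at its lowest located minimum: electronic energies, gas phase, geometries from B3LYP-D3(BJ)/def2-SVP throughout.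

This step's barrier reads 32.1 kcal/mol at B3LYP/def2-SVP and 31.4 kcal/mol at B3LYP-D3(BJ)/def2-SVP, a move by -0.7 kcal/mol.

Its class, 219 steps computed alike, has a median of -0.5 kcal/mol for that change, with eight of ten from -1.0 kcal/mol to -0.2 kcal/mol: this step lies inside that span.

Between B3LYP/def2-SVP and B3LYP-D3(BJ)/def2-SVP the class's median move is small, -0.5 kcal/mol: on a next step of this class computed alike it is the allowance that counts: 0.5 kcal/mol around the barrier at B3LYP/def2-SVP with the median added, as in eight of ten or more of these steps.

Held against this step: the sum, 31.6 kcal/mol, lies 0.2 kcal/mol from the barrier at B3LYP-D3(BJ)/def2-SVP, 31.4 kcal/mol: inside the allowance.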